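Of the two ring bonds that have to break here, which one lets go first, the carbon-carbon bond or the carbon-oxygen bond?

The step as drawn is `O=[C:8]1[O:9][CH2:6][CH:4]=[CH:5][C@H:2]1Cc1ccccc1>>O=[C:8]=[O:9].c1ccc(C/[CH:2]=[CH:5]\[CH:4]=[CH2:6])cc1`. As drawn, from left to right, this step is a retro-hetero-Diels-Alder loss of carbon dioxide from a 3,6-dihydro-2-pyranone to a diene.

The reactant is a six-membered ring with one oxygen in it. Reading round the ring, C8 carries the carbonyl oxygen and is bonded to O9, O9 is bonded to the methylene carbon C6, and C6 is bonded to C4. C4 is double-bonded to C5, and C5 is bonded to C2, which closes the ring back onto C8. C2 also carries the benzyl group.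

Two bonds break: C2-C8 and C6-O9. What is left is carbon dioxide and a diene with the benzyl group on the carbon chain. O9-C8 rises to a double bond. C2-C5 and C4-C6 each rise to a double bond, and C5-C4 drops to a single bond.

Only C2-C8 touches the carbon with the benzyl group. Does that bond hold on while C6-O9 opens? How far has each bond gone at the top of the path, and where between ring and products does that point lie?

By bond order is meant the Wiberg bond order in the IAO basis, by charge the IAO charge, at B3LYP-D3(BJ)/def2-SVP.

In the calculation the ring starts with C2-C8 at 1.53 Å at the reactant end of the path and C6-O9 at 1.43 Å. The optimised transition state has C2-C8 at 1.78 Å and C6-O9 at 2.18 Å at the transition state and a single imaginary frequency of 560i cm-1. Along the path C6-O9 changes before C2-C8. In bond order, the bond order of C2-C8 at the transition state, 0.61, is larger than that of C6-O9, 0.29. C6-O9 has covered 68% of the way to its product bond order at the transition state, while C2-C8 has covered 36% of the way to its product bond order.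

Where does that put the saddle point? On average the two breaking bonds stand at 52% of their change in bond order, and this is a central transition state. Is this one event or two? The path runs in one stage, with a synchronicity of 0.69 at the transition state.

What about the bonds that stay in place? Along the carbon chain the calculation has a bond order of 1.27 for C2-C5 at the transition state, a bond order of 1.48 for C4-C6 and a bond order of 1.44 for C5-C4. The departing carbon dioxide unit shows a bond order of 1.52 for O9-C8.

Does the opening carbon-oxygen bond load charge onto its oxygen end? The computed values are -0.33 e on O9 at the reactant end of the path and -0.43 e on O9 at the transition state. Its carbon end carries -0.05 e on C6 at the reactant end of the path and -0.09 e on C6 at the transition state.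

Now for the cost of all this. Unless something else is named, barriers are counted from the reactant at its lowest located minimum and given in electronic energy, in the gas phase, at PBE0-D3(BJ)/def2-SVP//B3LYP-D3(BJ)/def2-SVP. The climb to the transition state comes out as a 50.2 kcal/mol barrier at PBE0-D3(BJ)/def2-SVP//B3LYP-D3(BJ)/def2-SVP in the gas phase, in electronic energy, above the reactant at its lowest located minimum. And where does the step end? The calculation closes it with a reaction energy of 8.2 kcal/mol at PBE0-D3(BJ)/def2-SVP//B3LYP-D3(BJ)/def2-SVP in the gas phase, in electronic energy, between the separate, relaxed molecules of the two sides. With the geometries unchanged, a better level, ωB97M-V/def2-TZVP, gives this step a reaction energy of +1.4 kcal/mol.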